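`[N-:6]=[N+:1]=[O:5].CC(=O)OCC[C:2]#[CH:3]`

The bonds to be made are O5-C3 and N6-C2, and the reaction as drawn carries them: `[N-:6]=[N+:1]=[O:5].CC(=O)OCC[C:2]#[CH:3]>>CC(=O)OCC[c:2]1[n:6][n:1][o:5][cH:3]1`.

As drawn, from left to right, this step is a 1,3-dipolar cycloaddition of nitrous oxide to an alkyne.

What are the two molecules? `[N-:6]=[N+:1]=[O:5]` is a chain of three atoms, N6, N1 and O5, with a double bond on each side of N1. N1 bears the formal positive charge and N6 the formal negative one. `[CH:3]#[C:2]CCOC(C)=O` is an acetate ester whose alcohol part is a chain of two methylene groups ending in the triple bond C3-C2. C2 carries that chain, and C3, the terminal carbon, carries one hydrogen.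

Which end of each molecule meets which? O5 bonds to the terminal carbon C3, and N6 bonds to C2, the carbon with the chain.

What happens to the bonds already there? No drawn bond breaks. O5-N1 drops to a single bond, and C3-C2, triple in the alkyne, is a ring bond in the product.

What is new in the product? `CC(=O)OCC[c:2]1[cH:3][o:5][n:1][n:6]1` holds a five-membered ring of C2, N6, N1, O5 and C3, and the formal charges are gone. C3 now bears O5 and its hydrogen, and C2 bears N6 and the chain with its ester.

The two barriers told here count from the separated molecules; in this class two molecules meet at the saddle point; all at B3LYP-D3(BJ)/def2-SVP, geometries and harmonic frequencies too, as ideal gases at 298.15 K and 1 atm each.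

The Gibbs free energy of activation is the electronic barrier plus the changes in zero-point energy and thermal enthalpy, plus the entropy term, which is minus the temperature times the change in entropy.

This step's barrier is 23.5 kcal/mol in electronic energy and 35.0 kcal/mol in free energy: a correction of +11.5 kcal/mol.

At the saddle point the two partners travel and tumble as one body; the free motion that is lost shows in the entropy term, +11.5 kcal/mol by itself.

+11.0 kcal/mol is the median correction over 119 of the class's steps, and +10.5 kcal/mol to +12.3 kcal/mol holds four in five of them; the step told here lies inside that range.

To estimate a further step of this class, add 11.0 kcal/mol to its electronic barrier and expect to be within 1.3 kcal/mol, as for at least four in five counted steps.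

Tried on this step: 23.5 kcal/mol and 11.0 kcal/mol add up to 34.5 kcal/mol; the calculation gives 35.0 kcal/mol: 0.5 kcal/mol off, inside the margin.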